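A: Two bonds are at stake in `c1ccc([C@H]([C:9]([O-:2])=O)Sc2n(N)c(=O)c3cc(ccc3n2)Br)cc1.C[CH2:8][Br:1]>>c1cccc([C@@H](Sc2n(c(=O)c3cc(ccc3n2)Br)N)[C:9](=O)[O:2][CH2:8]C)c1.[Br-:1]`: O2-C8 forms and C8-Br1 breaks.

B: Where do those atoms sit in the reactants?

A: O2 is the carboxylate oxygen of the substrate, with the formal negative charge, bonded to C9. C8 is the methylene carbon of the bromoethane, bonded to Br1. In the products O2 is bonded to both C9 and C8, and Br1 stands alone as bromide. The bromine on the fused ring stays where it is.

A: The drawing shows an SN2 attack on an alkyl halide by a carboxylate.

B: How high is the barrier of this step, and does one saddle point give one number or several?

A: Take the convention first: counting starts at the separated molecules, with gas-phase electronic energy, except where stated. OrbMol v2 (a neural network potential) gave the geometries and energies. The step then has a 6.2 kcal/mol barrier, in electronic energy, above the separated molecules. A single initial conformer lies behind the barrier.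

B: What becomes of that number in another kind of energy?

A: Free energy comes next, with low modes after Grimme. In that treatment each vibration's entropy lies between that of a harmonic oscillator and that of a free rotor, the softer the vibration the closer to the rotor, while zero-point energy and enthalpy stay harmonic. The barrier from the separate molecules climbs by 13.5 kcal/mol when free energy (Grimme's treatment of low modes, 1 atm and 298 K) replaces electronic energy. This step has a 19.7 kcal/mol barrier, in free energy, above the separate molecules.

B: And the zero? Two partners offer a second one. What does the same saddle point come to there?

A: There this step has an 18.9 kcal/mol barrier, in electronic energy, above the complex of both partners. The electronic barrier is 12.7 kcal/mol higher from the two partners' complex than from the isolated molecules.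

B: And in free energy?

A: That count carries a 19.3 kcal/mol barrier, in free energy, above the complex of both partners. The potential mimics ωB97M-V/def2-TZVPD.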